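`c1ccc([C:3](=[CH2:8])/[CH:1]=[CH:7]\[CH:9]=[CH:6]/[CH3:2])nc1`

Notes to self on this hydrogen move. The methyl carbon C2 carries H2 and sits on C6 at one end of the chain. The other end is the methylene carbon C8, on C3, and C3 also bears the pyridine ring through the ring carbon next to nitrogen.

As drawn: `c1ccc([C:3](=[CH2:8])/[CH:1]=[CH:7]\[CH:9]=[CH:6]/[CH3:2])nc1>>c1ccc(/[C:3]([CH3:8])=[CH:1]/[CH:7]=[CH:9]\[CH:6]=[CH2:2])nc1`.

H2-C8 forms and H2-C2 breaks. C3-C8 drops to a single bond, C1-C3 rises to a double bond, C7-C1 drops to a single bond, C9-C7 rises to a double bond, C6-C9 drops to a single bond and C2-C6 rises to a double bond.

As drawn, from left to right, this step is a [1,7]-sigmatropic hydrogen shift.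

The forecaster reasoned that the cis geometry of the internal double bonds put the chain ends within reach of each other. It expected the pyridine ring on C3 to lower the barrier slightly by delocalizing charge at the receiving end. For the two isomers, the forecaster argued that the ring in the reactant was cross-conjugated with the chain. It expected the product to gain from linear conjugation and a more substituted double bond at C3, and that gain should outweigh the loss of the methyl-bearing internal double bond. The forecaster concluded that the product should lie below the reactant.

Now the energies. The level is ωB97M-V/def2-TZVP//B3LYP-D3(BJ)/def2-SVP in the gas phase and the energies are given in electronic energy, unless something else is named; a barrier is counted from the reactant at its lowest located minimum.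

The starting value is a 24.7 kcal/mol barrier in electronic energy above the reactant at its lowest located minimum at ωB97M-V/def2-TZVP//B3LYP-D3(BJ)/def2-SVP in the gas phase.

The blind forecast of 22.0 kcal/mol for the barrier in electronic energy above the reactant at its lowest located minimum at ωB97M-V/def2-TZVP//B3LYP-D3(BJ)/def2-SVP in the gas phase was 2.7 kcal/mol too low.

Next comes the zero-point term, with a 22.5 kcal/mol barrier in electronic energy with zero-point energy above the reactant at its lowest located minimum at ωB97M-V/def2-TZVP//B3LYP-D3(BJ)/def2-SVP in the gas phase.

Going from electronic energy to electronic energy with zero-point energy at B3LYP-D3(BJ)/def2-SVP in the gas phase lowers the barrier, counted from the reactant at its lowest located minimum, by 2.2 kcal/mol.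

The enthalpy of activation is the enthalpy difference between the saddle point and the reactant: electronic energy plus zero-point energy plus thermal energy, with the pressure-volume term.

Here the calculation has a 21.5 kcal/mol barrier in enthalpy above the reactant at its lowest located minimum at ωB97M-V/def2-TZVP//B3LYP-D3(BJ)/def2-SVP in the gas phase.

Going from electronic energy to enthalpy at B3LYP-D3(BJ)/def2-SVP in the gas phase lowers the barrier, counted from the reactant at its lowest located minimum, by 3.2 kcal/mol.

Free energy brings a 24.4 kcal/mol barrier in free energy (harmonic, 1 atm) above the reactant at its lowest located minimum at ωB97M-V/def2-TZVP//B3LYP-D3(BJ)/def2-SVP in the gas phase.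

Going from electronic energy to free energy (harmonic, 1 atm) at B3LYP-D3(BJ)/def2-SVP in the gas phase moves the barrier, counted from the reactant at its lowest located minimum, by 0.3 kcal/mol, which counts as about the same.

The low-mode treatment then gives a 23.8 kcal/mol barrier in free energy (low modes after Grimme, 1 atm) above the reactant at its lowest located minimum at ωB97M-V/def2-TZVP//B3LYP-D3(BJ)/def2-SVP in the gas phase.

Changing the standard state leads to a 24.4 kcal/mol barrier in free energy (harmonic, 1 M) above the reactant at its lowest located minimum at ωB97M-V/def2-TZVP//B3LYP-D3(BJ)/def2-SVP in the gas phase.

With both changes in place, the step has a 23.8 kcal/mol barrier in free energy (low modes after Grimme, 1 M) above the reactant at its lowest located minimum at ωB97M-V/def2-TZVP//B3LYP-D3(BJ)/def2-SVP in the gas phase.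

From where is the count taken? The minimum at the reactant end of the path is a second starting point, and it yields a 23.7 kcal/mol barrier in electronic energy above the minimum at the reactant end of the path at ωB97M-V/def2-TZVP//B3LYP-D3(BJ)/def2-SVP in the gas phase.

Where does the step lead? It ends on a reaction energy in electronic energy between the minima at the two ends of the path at ωB97M-V/def2-TZVP//B3LYP-D3(BJ)/def2-SVP in the gas phase that comes to 1.2 kcal/mol. It also shows a reaction energy in electronic energy between the minima at the two ends of the path at B3LYP-D3(BJ)/def2-SVP in the gas phase that comes to -0.3 kcal/mol. It has a reaction energy in electronic energy between the separate, relaxed molecules of the two sides at ωB97M-V/def2-TZVP//B3LYP-D3(BJ)/def2-SVP in the gas phase that comes to -4.2 kcal/mol.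

The blind forecast of -4.0 kcal/mol for the reaction energy in electronic energy between the separate, relaxed molecules of the two sides at ωB97M-V/def2-TZVP//B3LYP-D3(BJ)/def2-SVP in the gas phase was 0.2 kcal/mol too high, which counts as a hit.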